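A dipole meeting a triple bond: the forecaster thought at once of a cycloaddition that would close a ring in a single step. I follow that thought before I look at any number.

I read the structures. Partner A is `[CH2-:8]/[N+:9](C)=[CH:6]/CC`, which bears C6, C8 and N9, and partner B is `C[C:4]#[C:1]Br`, which bears C1 and C4. The drawn reaction is `CC/[CH:6]=[N+:9](\C)[CH2-:8].C[C:4]#[C:1]Br>>CC[C@H:6]1[N:9](C)[CH2:8][C:4](C)=[C:1]1Br`. C6 carries an ethyl group. C8 is a plain methylene end with the formal negative charge. N9 sits between them with the formal positive charge and a methyl group. On the alkyne, C1 carries the bromine and C4 carries a methyl group. Two bonds form, C6-C1 and C8-C4. The product is a ring of five atoms with one double bond inside it.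

Now the forecaster's line. The forecaster reasoned that the ylide's occupied orbital would lie very high and would reach up towards the vacant orbital of the alkyne. It thought that the methyl group and the bromine would leave the alkyne unactivated. The barrier should then be moderate in the forecaster's view. On the lengths, the forecaster argued that the unsubstituted methylene end would be the carbanion-like terminus and would bond first. The forecaster expected C8-C4 to be the shorter of the two contacts. It reasoned that the ethyl-bearing C6 would approach the bromine-bearing C1 with more difficulty, so that C6-C1 would stay longer. The forecaster also judged that the step would release a great deal of energy, so that the saddle point should come early.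

I commit to that and turn to the calculation, geometry before energy. The reacting atoms form a ring of five atoms at the saddle point. The optimised structure has C6-C1 measuring 2.74 Å at the transition state. On this contact, the forecast of 2.45 Å for C6-C1 was 0.29 Å too short. The other contact comes next, and I find C8-C4 measuring 2.75 Å. The forecast of 2.20 Å for C8-C4 was 0.55 Å too short.

How far have the bonds come? I need a definition here: bond orders are Wiberg bond orders in the IAO basis and charges are IAO charges, at B3LYP-D3(BJ)/def2-SVP. With that fixed, on average the two forming bonds stand at 10% of their change in bond order at the transition state. Where the saddle point lies on the path: the blind forecast that the transition state would be early holds: the saddle point is early.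

Now the energies. The convention comes once: what follows is electronic energy at ωB97M-V/def2-TZVP on geometries from B3LYP-D3(BJ)/def2-SVP in the gas phase wherever nothing else is named, with each barrier counted from the complex of the two partners. The product end gives a -91.0 kcal/mol reaction energy in electronic energy between the minima at the two ends of the path at ωB97M-V/def2-TZVP//B3LYP-D3(BJ)/def2-SVP in the gas phase. How high is the climb? The computed saddle point stands at a barrier of 2.4 kcal/mol in electronic energy above the complex of the two partners at ωB97M-V/def2-TZVP//B3LYP-D3(BJ)/def2-SVP in the gas phase. As for that height, the blind forecast of 13.0 kcal/mol for the barrier in electronic energy above the complex of the two partners at ωB97M-V/def2-TZVP//B3LYP-D3(BJ)/def2-SVP in the gas phase was 10.6 kcal/mol too high.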